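`[H]/N=[C:2](/C)[CH2:6][CH:1](C)[NH2:9]`

On seeing the structures, the forecaster thought of a four-membered ring of reacting atoms, made up of C1, C6, C2 and N9. The forecaster reasoned that such an arrangement would be demanding, because the lone pair of N9 would have to reach the imine carbon C2 at a cramped angle while two single bonds give up their partners at once. It reasoned that the barrier should therefore exceed what a hydrogen transfer through a roomier ring would cost. The forecaster argued that the imine group would help somewhat, since its carbon should attract N9 and its nitrogen could take up the added electron density. The forecaster also thought that the two methyl groups would steady the partial charges a little. The forecaster judged that the gains and losses in bonding between the two sides should roughly balance, and it concluded that the transition state should be central. For the two bonds to N9 the forecaster pictured both as stretched beyond ordinary single bonds, with the forming one expected to be the shorter of the pair.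

The drawn structures themselves say the following. The reactant is `[H]/N=[C:2](/C)[CH2:6][CH:1](C)[NH2:9]`, in which the amino nitrogen N9 sits on C1, and C1 is joined through the methylene carbon C6 to the imine carbon C2. The products are `C[CH:1]=[CH2:6]` and `[H]/N=[C:2](/C)[NH2:9]`. Between the two sides C2-N9 forms, C6-C2 breaks, C1-N9 breaks, and C1-C6 rises to a double bond. The amino group thus stands on C2 in the product, and the three-carbon fragment is released as an alkene.

What does the saddle point look like? The calculation gives C2-N9 at 1.55 Å and C6-C2 at 1.89 Å and C1-N9 at 1.92 Å at the transition state. For the electronic side of the same picture, by bond order is meant the Wiberg bond order in the IAO basis, by charge the IAO charge, at B3LYP-D3(BJ)/def2-SVP on the data set's geometries. The calculation then gives a bond order of 0.83 for C2-N9 at the transition state and a bond order of 1.23 for C1-C6. On the two breaking bonds: the bond order of C6-C2 at the transition state, 0.54, and that of C1-N9, 0.49, are about the same. On how far each bond has come: C2-N9 stands at 71% of its change in bond order at the transition state, and C6-C2 stands at 47% of its change in bond order. For the remaining bond of the three, C1-N9 stands at 51% of its change in bond order. Across the set, on average the three forming and breaking bonds stand at 56% of their change in bond order. The charges found at the ring atoms are 0.27 e on C2, -0.40 e on C6 and -0.42 e on N9.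

How high does this arrangement lie? A convention is needed at this point: unless something else is named, an energy here is an electronic energy at B3LYP-D3/TZVP in the gas phase, and a barrier is counted from the reactant as the data set optimised it on its own. The saddle point and the energies, at B3LYP-D3/TZVP, come from the RGD1 data set, which assigned the saddle point to this reaction with a trained classifier and reports no path followed from it at a DFT level; ours, on the data set's geometries, are the bond orders and charges, at B3LYP-D3(BJ)/def2-SVP. For the forward direction the calculation gives a 72.6 kcal/mol barrier in electronic energy at B3LYP-D3/TZVP in the gas phase (above the reactant as the data set optimised it on its own). For the balance of the two sides it gives a reaction energy of 10.3 kcal/mol in electronic energy at B3LYP-D3/TZVP in the gas phase (between the molecules of the two sides, each as the data set optimised it on its own). At this level the calculation thus puts the separate products further uphill than the forecast of a rough balance suggested. For the back reaction it gives a reverse barrier in electronic energy at B3LYP-D3/TZVP in the gas phase (above the separate products, each as the data set optimised it on its own) that comes to 62.3 kcal/mol.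

The verdicts can now be taken item by item. On the barrier: the blind forecast of 52.0 kcal/mol for the barrier in electronic energy at B3LYP-D3/TZVP in the gas phase (above the reactant as the data set optimised it on its own) lies 20.6 kcal/mol under the calculated value. On the forming bond: the blind forecast of 1.88 Å for C2-N9 at the transition state is 0.33 Å longer than the calculated value. On the breaking bond to nitrogen: the forecast of 2.05 Å for C1-N9 is 0.13 Å longer than the calculated value and counts as a hit. On the position of the saddle point: the blind forecast that the transition state would be central holds: the saddle point is central.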